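A: Here is the step as drawn: `C[CH:5](C)[S:4][S@:9](c1cccc(Cl)c1)=[O:8]>>C[C:5](C)=[S:4].Clc1cccc([S:9][OH:8])c1`. C5 carries two methyl groups and H5, and S4 links it to S9. S9 bears a double bond to O8 and a chlorophenyl ring, with the chlorine meta to sulfur. H5 and O8 stand at the two ends of the chain H5, C5, S4, S9, O8.

B: And what has to change between the two sides?

A: H5-O8 forms, H5-C5 breaks and S4-S9 breaks. C5-S4 rises to a double bond, and S9-O8 drops to a single bond. As drawn, from left to right, this step is a syn elimination of a thiosulfinate over five centres, giving a thiocarbonyl compound and a sulfenic acid.

B: Where does the geometry come from?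

A: The saddle point and the minima on both sides were optimised at B3LYP-D3(BJ)/def2-SVP. At the saddle point the reacting atoms form a ring of five atoms. Each other level is a single point on those same geometries.

B: Then two questions are open. How high is the saddle point above the reactant, and how far apart do the numbers stand from one level to the next?

A: Unless something else is named, barriers are counted from the reactant at its lowest located minimum and given in electronic energy, in the gas phase, at B3LYP-D3(BJ)/def2-SVP. On that footing, the calculation finds a 17.2 kcal/mol barrier in electronic energy above the reactant at its lowest located minimum at B3LYP-D3(BJ)/def2-SVP in the gas phase. Between the two sides it has a reaction energy of 10.9 kcal/mol in electronic energy between the separate, relaxed molecules of the two sides at B3LYP-D3(BJ)/def2-SVP in the gas phase.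

B: Change the basis set next. What comes from B3LYP-D3(BJ)/6-31G(d) on those geometries?

A: On those geometries it gives a 21.5 kcal/mol barrier in electronic energy above the reactant at its lowest located minimum at B3LYP-D3(BJ)/6-31G(d)//B3LYP-D3(BJ)/def2-SVP in the gas phase. For the two sides it gives a reaction energy of 13.8 kcal/mol in electronic energy between the separate, relaxed molecules of the two sides at B3LYP-D3(BJ)/6-31G(d)//B3LYP-D3(BJ)/def2-SVP in the gas phase. With B3LYP-D3(BJ)/def2-SVP as the reference, B3LYP-D3(BJ)/6-31G(d)//B3LYP-D3(BJ)/def2-SVP gives a barrier, counted from the reactant at its lowest located minimum, that is 4.3 kcal/mol higher, in electronic energy in the gas phase.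

B: And the third basis set, B3LYP-D3(BJ)/def2-TZVP?

A: Here the saddle point stands at a 25.5 kcal/mol barrier in electronic energy above the reactant at its lowest located minimum at B3LYP-D3(BJ)/def2-TZVP//B3LYP-D3(BJ)/def2-SVP in the gas phase. The two sides are separated by a reaction energy of 18.3 kcal/mol in electronic energy between the separate, relaxed molecules of the two sides at B3LYP-D3(BJ)/def2-TZVP//B3LYP-D3(BJ)/def2-SVP in the gas phase. With B3LYP-D3(BJ)/def2-SVP as the reference, B3LYP-D3(BJ)/def2-TZVP//B3LYP-D3(BJ)/def2-SVP gives a barrier, counted from the reactant at its lowest located minimum, that is 8.3 kcal/mol higher, in electronic energy in the gas phase.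

B: Now another functional on that basis set: what does M06-2X/def2-TZVP say of the same saddle point?

A: On the same geometries the calculation yields a 27.8 kcal/mol barrier in electronic energy above the reactant at its lowest located minimum at M06-2X/def2-TZVP//B3LYP-D3(BJ)/def2-SVP in the gas phase. Its figure for the two sides is a reaction energy of 14.1 kcal/mol in electronic energy between the separate, relaxed molecules of the two sides at M06-2X/def2-TZVP//B3LYP-D3(BJ)/def2-SVP in the gas phase. With B3LYP-D3(BJ)/def2-SVP as the reference, M06-2X/def2-TZVP//B3LYP-D3(BJ)/def2-SVP gives a barrier, counted from the reactant at its lowest located minimum, that is 10.6 kcal/mol higher, in electronic energy in the gas phase.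

B: One level remains: what does PBE0-D3(BJ)/def2-SVP give on those geometries?

A: For the saddle point it gives a 17.9 kcal/mol barrier in electronic energy above the reactant at its lowest located minimum at PBE0-D3(BJ)/def2-SVP//B3LYP-D3(BJ)/def2-SVP in the gas phase. For the two sides it gives a reaction energy of 13.3 kcal/mol in electronic energy between the separate, relaxed molecules of the two sides at PBE0-D3(BJ)/def2-SVP//B3LYP-D3(BJ)/def2-SVP in the gas phase. With B3LYP-D3(BJ)/def2-SVP as the reference, PBE0-D3(BJ)/def2-SVP//B3LYP-D3(BJ)/def2-SVP moves the barrier, counted from the reactant at its lowest located minimum, by no more than 0.7 kcal/mol, in electronic energy in the gas phase: the two values count as about the same.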